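The reactant `[H]/[N:6]=[CH:1]/N(C=O)[CH3:9]` carries three groups on its central, unlabelled nitrogen: a formyl group, the methyl carbon C9 and the carbon C1. C1 is doubly bonded to the imine nitrogen N6, which bears one hydrogen of its own. H9 is one of the three hydrogens on C9. In the product `O=C[N+](=[CH:1][NH2:6])[CH2-:9]` this hydrogen stands on N6, which has become an amino nitrogen, while C9 is drawn with a negative formal charge and the central nitrogen with a positive one. As drawn, C9-H9 breaks and N6-H9 forms, and the drawn double bond moves from C1-N6 to the link between C1 and the central nitrogen.

What would one expect from these structures alone? The forecaster reasoned that the hydrogen has to cross from C9 past the central nitrogen and C1 to N6, and it reasoned that such a cyclic arrangement cannot offer the hydrogen a linear passage between the two atoms. It expected this to add to the cost. The forecaster judged the electronic price to be the heavier part, since a carbanion would arise on a methyl carbon with only the neighbouring positive nitrogen to steady it. A charge-separated product of this kind should lie well above the neutral reactant in energy, and the barrier was expected to lie above that again. For so costly a step the forecaster inferred that the transition state would come late on the path. It pictured the loss of C9-H9 as running ahead and the making of N6-H9 as coming afterwards, and it expected both to happen within a single motion with no resting place between them.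

Two conventions are needed to follow the computed path. For the energies, barriers are counted from the minimum at the reactant end of the path; unless something else is named they are given in electronic energy, in the gas phase, at B3LYP-D3(BJ)/def2-SVP. For the bonds, by bond order is meant the Wiberg bond order in the IAO basis, by charge the IAO charge.

The place to look at the outset is the gap between H9 and N6, set against the bond that still ties H9 to the methyl carbon: 6% into the stretch of the path in which the bonds change, the electronic energy at B3LYP-D3(BJ)/def2-SVP in the gas phase stands at 11.6 kcal/mol above the minimum at the reactant end of the path; N6-H9 is 1.83 Å long (bond order 0.06), C9-H9 is 1.10 Å long (0.88). From here the thing to watch is the hydrogen itself and its two distances, one to the carbon and one to the nitrogen.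

The top of the profile is the next stop, and the same two distances are the ones to read there: 71% into that stretch the energy stands at 54.0 kcal/mol; N6-H9 is 1.10 Å long (bond order 0.70), C9-H9 is 1.85 Å long (0.20). This is the saddle point, for which the calculation finds a barrier of 54.0 kcal/mol in electronic energy above the minimum at the reactant end of the path at B3LYP-D3(BJ)/def2-SVP in the gas phase. A single-point energy on the same geometries yields a barrier of 56.5 kcal/mol in electronic energy above the minimum at the reactant end of the path at ωB97M-V/def2-TZVP//B3LYP-D3(BJ)/def2-SVP in the gas phase.

Four questions remain to be settled against the forecast. On the height of the climb, the blind forecast of 60.0 kcal/mol for the barrier in electronic energy above the minimum at the reactant end of the path at B3LYP-D3(BJ)/def2-SVP in the gas phase lies 6.0 kcal/mol over the calculated value. As for where the saddle point lies, the blind forecast that the transition state would be late holds: judged by how far the bond changes have come, the transition state is late. The forecast that the path would run in one stage holds: along the path the bonds change in one stage. Concerning the sequence of the two bonds to H9, the forecast that C9-H9 would change before N6-H9 along the path does not hold: along the path C9-H9 and N6-H9 change together.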